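`C[CH2:1][NH:4][CH2:5][CH:3](C)O`

Which of the bonds C3-H1, C3-C5 and C1-H1 have to be made, and which have to be broken, in `C[CH2:1][NH:4][CH2:5][CH:3](C)O>>C/[CH:1]=[NH+:4]\[CH2-:5].C[CH2:3]O`?

A class here gathers steps in which the same bonds change; in this step a carbon-hydrogen bond forms, a carbon-carbon bond breaks, a carbon-hydrogen bond breaks and a carbon-nitrogen single bond becomes a double bond; its fellow members are steps that start from one molecule, from two public data sets, recomputed here. For the class it counts which bonds change and which of them share an atom, nothing else in the molecule; no member has more than 10 non-hydrogen atoms.

What is the starting molecule? It is a single neutral amino alcohol. N4 is a secondary amine nitrogen with one hydrogen and two carbon neighbours, C1 and C5. C1 belongs to an ethyl group: it carries a methyl group and two hydrogens, H1 among them. C5 is a methylene carbon that links N4 to C3. C3 carries a methyl group, a hydroxyl group and one hydrogen.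

Which bonds are made and which are broken? C3-C5 breaks, and this splits the molecule into two fragments. C1-H1 breaks as well, and C3-H1 forms in the same step. C1-N4 rises to a double bond.

What is new in the products? One product is ethanol, in which C3 bears the former H1 in the place of C5. The other is neutral overall and carries separated formal charges: N4 is positive, and C5, a methylene end, is negative. Its new feature is the double bond between C1 and N4.

What do the reacting atoms form at the saddle point? They form a ring of five atoms: C1, H1, C3, C5 and N4.

B3LYP-D3(BJ)/def2-SVP for energies, geometries and harmonic frequencies alike, an ideal gas at 298.15 K and 1 atm; in this class one molecule passes through the saddle point, and barriers count from the minimum at the reactant end of the path. From electronic to Gibbs free energy a barrier adds three changes: zero-point energy, thermal enthalpy, and entropy times minus the temperature. In free energy the barrier of this step reads 74.6 kcal/mol, in electronic energy 80.3 kcal/mol: they differ by the correction, -5.7 kcal/mol. A lone molecule gives up neither its translation nor much of its rotation on the way up, so the entropy term stays small: -0.6 kcal/mol.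

69 of this class's steps give a median correction of -6.3 kcal/mol; their middle four fifths span -7.3 kcal/mol to -4.1 kcal/mol; the step told here lies inside that range. For a further step of the class: its electronic barrier less 6.3 kcal/mol, margin 2.2 kcal/mol: enough in at least four of five counted steps. Tried on this step: 80.3 kcal/mol with 6.3 kcal/mol taken off comes to 74.0 kcal/mol; the calculation gives 74.6 kcal/mol: 0.6 kcal/mol off, inside the margin. This step's electronic barrier is better taken from ωB97M-V/def2-TZVP, which on the same geometries gives 88.9 kcal/mol.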